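What sits on the reacting atoms? In `C[C:8]#[N+:1][O-:7]` the carbon C8 carries a methyl group and is joined through N1 to the oxide oxygen O7. In `O=C[C:5](Cl)=[CH2:3]` the methylene carbon C3 bears only hydrogens, while C5 bears a chlorine and the aldehyde group.

Which bonds must change? C8-C3 forms and O7-C5 forms, so the product `C[C:8]1=[N:1][O:7][C@@:5](Cl)(C=O)[CH2:3]1` holds a ring of five atoms. C3-C5 drops to a single bond, and C8-N1 drops from a triple to a double bond. The saddle point studied has the aldehyde carbonyl group s-cis to the reacting C3-C5 double bond.

How high would one put the climb from the structures alone? The forecaster reasoned that the aldehyde group makes the methylene end electrophilic. It reasoned that the chlorine adds to this. The forecaster thought that the s-cis shape keeps the aldehyde conjugated at the saddle point. A barrier at the low end of the usual range for additions of this kind was therefore expected.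

And the energy released? The forecaster reasoned that pi bonds are traded for two sigma bonds, so a strongly downhill reaction was expected. It thought that losing the conjugation of the aldehyde with the alkene would take something away from that.

Before any energy, the convention: barriers are counted from the separated molecules; unless something else is named they are given in electronic energy, in the gas phase, at ωB97M-V/def2-TZVP//B3LYP-D3(BJ)/def2-SVP. For this saddle point the calculation finds a 10.4 kcal/mol barrier in electronic energy above the separated molecules at ωB97M-V/def2-TZVP//B3LYP-D3(BJ)/def2-SVP in the gas phase. The blind forecast of 11.0 kcal/mol for the barrier in electronic energy above the separated molecules at ωB97M-V/def2-TZVP//B3LYP-D3(BJ)/def2-SVP in the gas phase lies 0.6 kcal/mol over the calculated value and counts as a hit. On the energy of the ring closure as a whole: the blind forecast of -42.0 kcal/mol for the reaction energy in electronic energy between the separate, relaxed molecules of the two sides at ωB97M-V/def2-TZVP//B3LYP-D3(BJ)/def2-SVP in the gas phase lies 8.5 kcal/mol over the calculated value.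

What does zero-point energy do to the number? Here going from electronic energy to electronic energy with zero-point energy at B3LYP-D3(BJ)/def2-SVP in the gas phase moves the barrier, counted from the separated molecules, by 1.0 kcal/mol, which counts as about the same.

The enthalpy of activation is the difference in heat content between the saddle point and the starting molecules, thermal terms included. For this step going from electronic energy to enthalpy at B3LYP-D3(BJ)/def2-SVP in the gas phase moves the barrier, counted from the separated molecules, by 0.4 kcal/mol, which counts as about the same.

What does the free energy bring? In the harmonic treatment going from electronic energy to free energy (harmonic, 1 atm) at B3LYP-D3(BJ)/def2-SVP in the gas phase raises the barrier, counted from the separated molecules, by 12.4 kcal/mol. With the low modes handled after Grimme the result is a 23.3 kcal/mol barrier in free energy (low modes after Grimme, 1 atm) above the separated molecules at ωB97M-V/def2-TZVP//B3LYP-D3(BJ)/def2-SVP in the gas phase.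

Which number belongs to the other standard state? The same saddle point then stands as a 20.9 kcal/mol barrier in free energy (harmonic, 1 M) above the separated molecules at ωB97M-V/def2-TZVP//B3LYP-D3(BJ)/def2-SVP in the gas phase.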